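Stay with me at the reactant end of the path, with the two molecules exactly as they are drawn. Here is the reaction, with labels on the reacting atoms: `C[C:9](C)=[N+:6]=[N-:3].COC(OC)[C:8]#[C:4]C>>COC(OC)[C:8]1=[C:4](C)[N:3]=[N:6][C:9]1(C)C`. As drawn, from left to right, this step is a 1,3-dipolar cycloaddition of a diazo compound to an alkyne.

Take the left side molecule by molecule. You have `C[C:9](C)=[N+:6]=[N-:3]`, where C9 carries two methyl groups and is double-bonded to N6, and N6 is joined in turn to the terminal N3. N6 bears the formal positive charge and N3 the formal negative one. Its partner is `COC(OC)[C:8]#[C:4]C`, where C8 and C4 share a triple bond. C4 carries a methyl group, and C8 carries a carbon with two methoxy groups and one hydrogen.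

Now the right side: `COC(OC)[C:8]1=[C:4](C)[N:3]=[N:6][C:9]1(C)C`. Read it atom by atom and you find a ring of five atoms, running C9, N6, N3, C4, C8 and back to C9. Two bonds form, C9-C8 and N3-C4. C9-N6 drops to a single bond, and C8-C4 is drawn double on this side where it was triple on the left. C9 now has four single bonds, with both of its methyl groups still on it. The formal charges on N6 and N3 are gone from the drawing.

You need two conventions at this point. Energies are given in electronic energy at B3LYP-D3(BJ)/def2-SVP in the gas phase and a barrier is counted from the complex of the two partners, unless something else is named. Also, the charges are IAO charges and the bond orders are of Wiberg's kind, in the IAO basis.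

Let us walk the path now. How far apart are the atoms of C9-C8 and N3-C4 once you are on the climb? The point at 24% of the stretch of the path in which the bonds change has an electronic energy at B3LYP-D3(BJ)/def2-SVP in the gas phase of 15.4 kcal/mol above the complex of the two partners, with 2.45 Å for C9-C8 (bond order 0.17), 2.41 Å for N3-C4 (0.16).

Where does the transition state lie? The transition state lies at 33% of the stretch of the path in which the bonds change. How high does it stand? The calculation gives a barrier of 16.3 kcal/mol at B3LYP-D3(BJ)/def2-SVP in the gas phase, in electronic energy, above the complex of the two partners. Beside it stands a barrier of 17.5 kcal/mol at ωB97M-V/def2-TZVP//B3LYP-D3(BJ)/def2-SVP in the gas phase, in electronic energy, above the complex of the two partners.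

How far have the two forming bonds come there? The two forming bonds have made 24% of their change in bond order at the transition state, on average: by that measure (under 40% early, over 60% late) it is early; where it lies on the way, in per cent of the stretch, is another measure. The path has a single stage.

And where do C9-C8 and N3-C4 stand at the close of that stretch? The point at 100% of the stretch of the path in which the bonds change has an electronic energy at B3LYP-D3(BJ)/def2-SVP in the gas phase of 36.8 kcal/mol below the complex of the two partners, with 1.61 Å for C9-C8 (bond order 0.95), 1.52 Å for N3-C4 (1.00). At 100% of that stretch the path is not yet at its end: the energy there lies 13.9 kcal/mol above the minimum at the product end of the path. For the step you get a reaction energy of -50.7 kcal/mol at B3LYP-D3(BJ)/def2-SVP in the gas phase, in electronic energy, between the minima at the two ends of the path.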